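Which bonds have to be made and broken in `CO[C:5]1=[C:3](OC)[C@@H:1](OC(C)=O)[C:2]1=O>>CO[C:5](/[C:3](OC)=[CH:1]/OC(C)=O)=[C:2]=O`? One bond breaks, C2-C1, and no bond forms between atoms that were apart. Three bonds change their drawn order: C5-C3 drops to a single bond, while C3-C1 and C2-C5 each rise to a double bond.

As drawn, from left to right, this step is an electrocyclic ring opening of a cyclobutenone to a vinylketene.

What stands on the left? The reactant is a four-membered ring of carbon atoms with one ring double bond and one ketone group.

Where do the reacting atoms sit in that ring? C2 is the carbonyl carbon, and it is bonded to C1 and C5. C5 and C3 are the two alkene carbons, and each bears a methoxy group. C1 lies between C3 and C2; it bears a hydrogen and an acetoxy group, and it is drawn as a stereocentre.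

What stands on the right? The product is an open chain. C2 is now the central carbon of a ketene, doubly bonded to its oxygen and to C5. C5 bears a methoxy group and links the ketene to C3. C1 is an alkene carbon with its hydrogen and acetoxy group, and the stereocentre is gone. The new double bond between C3 and C1 is drawn with a defined geometry.

Reaction energies are differences between the minima at the two ends of the path; the comparison is of electronic energies in the gas phase; the two levels differ in how the energy is computed, not in the structures: the geometries are those of B3LYP-D3(BJ)/def2-SVP.

This step's reaction energy is 18.2 kcal/mol at B3LYP-D3(BJ)/def2-SVP and 20.1 kcal/mol at ωB97M-V/def2-TZVP; that is a shift of +1.9 kcal/mol.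

Among the 127 steps counted for this class, the shift has its median at +3.3 kcal/mol; +1.9 kcal/mol to +5.0 kcal/mol holds eight of ten; this step is among those counted and lies at the lower end of that span.

For a further step of this class, the estimate of the reaction energy at ωB97M-V/def2-TZVP is the value at B3LYP-D3(BJ)/def2-SVP plus 3.3 kcal/mol, allowing 1.7 kcal/mol (how far that span reaches from its median); the margin tells how well the one level can stand in for the other in this class, not how accurate either is.

For this step the rule yields 18.2 kcal/mol plus 3.3 kcal/mol, that is 21.5 kcal/mol; at ωB97M-V/def2-TZVP the calculation gives 20.1 kcal/mol; the two values lie 1.4 kcal/mol apart, inside the margin.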